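`COC[CH2:5][OH:7].C1CC1[CH:6]=[O:4]>>COC[CH:5]=[O:7].C1CC1[CH2:6][OH:4]`

`C1COC([CH2:5][OH:7])O1.C1CC1[CH:6]=[O:4]>>C1COC([CH:5]=[O:7])O1.C1CC1[CH2:6][OH:4]`

Each of the two reactions drawn here, read from left to right, is an uncatalysed transfer of two hydrogens from an alcohol to a carbonyl group.

The hydrogen acceptor is the same in both reactions: an aldehyde whose formyl group stands on a three-membered carbon ring. Its carbonyl carbon is C6 and its carbonyl oxygen is O4. The hydrogen source in each reaction is a primary alcohol, with C5 as the carbinol carbon and O7 as the hydroxyl oxygen. The methoxymethyl member and the 1,3-dioxolan-2-yl member share their bond changes. H5-C5 breaks and H5-C6 forms, which places H5 on the carbonyl carbon; O7-H7 breaks and H7-O4 forms, which places H7 on the carbonyl oxygen. C5-O7 rises to a double bond, and C6-O4 drops to a single bond.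

The one group that is changed stands directly on C5, an atom that loses its bond to H5. In the methoxymethyl member this group is a methylene carbon bearing a methoxy oxygen. The 1,3-dioxolan-2-yl group is a saturated five-membered ring of three carbons and two oxygens, bonded through the carbon between the two oxygens. Each alcohol becomes the aldehyde that keeps its group on C5, and the acceptor becomes cyclopropylmethanol.

The zero of both barriers is the separated molecules; at 1.0 kcal/mol or less a gap counts as too close to call; both levels are asked on one set of geometries, optimised at B3LYP-D3(BJ)/def2-SVP; every barrier below is an electronic energy in the gas phase.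

For the methoxymethyl member the barrier at B3LYP/def2-SVP is 28.7 kcal/mol, for the 1,3-dioxolan-2-yl member it is 28.7 kcal/mol: the two are the same to the tenth, too close to call.

At B3LYP-D3(BJ)/def2-SVP the calculation gives 24.4 kcal/mol for the methoxymethyl member and 23.1 kcal/mol for the 1,3-dioxolan-2-yl member: the two lie 1.3 kcal/mol apart, and the 1,3-dioxolan-2-yl member has the lower barrier.

The barriers move by -4.3 kcal/mol for the methoxymethyl member and by -5.6 kcal/mol for the 1,3-dioxolan-2-yl member between B3LYP/def2-SVP and B3LYP-D3(BJ)/def2-SVP: the gap (the 1,3-dioxolan-2-yl member's barrier less the methoxymethyl member's) goes from 0.0 kcal/mol to -1.3 kcal/mol and so moves by 1.3 kcal/mol.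

With 250 pairs of 226 reactions of this class counted, by size, the median move is 5.2 kcal/mol for a barrier and 0.6 kcal/mol for a gap, and eight gaps of ten move by 1.2 kcal/mol or less; among the 144 pairs with a called gap at B3LYP/def2-SVP the order is the same at B3LYP-D3(BJ)/def2-SVP for 111, the other way round for none and too close to call for 33; this pair is among those counted.

If a further pair of this class is in question, carry the gap over from B3LYP/def2-SVP to B3LYP-D3(BJ)/def2-SVP unchanged and allow 1.2 kcal/mol, which covers eight cases of ten; against a gap's 0.6 kcal/mol, a barrier's own median move is 5.2 kcal/mol: twice as much or more; these numbers leave aside how near either level comes to the truth.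

Worked on this pair: a move of 1.3 kcal/mol, beyond the 1.2 kcal/mol that eight of ten keep; and an order that cannot be called at B3LYP/def2-SVP is called at B3LYP-D3(BJ)/def2-SVP: the lower barrier is the 1,3-dioxolan-2-yl member's.

How often such an estimate holds was counted on some computed cases of the class; for further cases it may hold less often.

Outside that comparison, on the same geometries, the more reliable ωB97M-V/def2-TZVP gives barriers of 32.5 kcal/mol for the methoxymethyl member and 31.8 kcal/mol for the 1,3-dioxolan-2-yl member.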